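`O[C@@H]1[C@H]2[C@@H]1[CH2:7][O:4]2`

Student: How high is the barrier for taking both hydrogens off C7 in `O[C@H]1[C@H]2CO[C@@H]12`, and what does the transition state look like?

Tutor: Let me begin with what a forecaster thought on seeing only the structures. The forecaster pictured both hydrogens leaving the same carbon and pairing up as a hydrogen molecule. It reasoned that the carbon left behind would be divalent, with its empty orbital filled by a lone pair of the ring oxygen next to it.

You can read the bookkeeping off the labelled reaction, `O[C@@H]1[C@H]2[C@@H]1[CH2:7][O:4]2>>[H][H].O[C@@H]1[C@H]2[C@@H]1[C-:7]=[O+:4]2`. C7 is the methylene carbon of the four-membered ring, bonded to O4 on one side and to a carbon of the three-membered ring on the other. C7-H7a breaks, C7-H7b breaks, and H7a-H7b forms. C7, H7b and H7a make up a ring of three atoms at the transition state. No ring of the skeleton opens and nothing adds to the molecule.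

On the height of the barrier, the forecaster argued from two opposing influences. It expected the loss of hydrogen from a single saturated carbon to be among the costliest things a molecule can do by itself. It reasoned that the neighbouring oxygen should stabilize the emerging divalent centre and so bring the cost down. It also thought that the small ring would resist a partial double bond to O4, and that the fused three-membered ring would cancel part of the help. The hydroxyl group was expected to matter little. Its guess for the barrier would therefore lie below that of a plain alkane carbon but stay very high.

On the geometry, the forecaster pictured an unequal transition state. It expected H7b to be already well removed from C7 and attached mainly to H7a, while H7a should still sit fairly close to the carbon. The forecaster judged the product to lie high above the reactant, and it concluded that the transition state should look like the product side.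

Now to the calculation, geometry before energy. In the starting molecule it gives C7-H7a at 1.10 Å at the reactant end of the path and C7-H7b at 1.10 Å. The saddle point shows H7a-H7b at 0.98 Å and C7-H7a at 1.30 Å and C7-H7b at 2.03 Å at the transition state. To say how far each bond has gone we need a definition: the bond orders are of Wiberg's kind, in the IAO basis and the charges are IAO charges. With that measure, C7-H7b stands at 63% of its change in bond order at the transition state, while C7-H7a stands at 43% of its change in bond order. For the new bond, H7a-H7b stands at 41% of its change in bond order. Over the whole set, on average the three forming and breaking bonds stand at 49% of their change in bond order. The bond to oxygen takes part as well, and the calculation gives a bond order of 1.22 for C7-O4.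

For the energies, a convention has to be fixed: the level is B3LYP-D3(BJ)/def2-SVP in the gas phase and the energies are given in electronic energy, unless something else is named; a barrier is counted from the minimum at the reactant end of the path. The calculation gives a barrier of 86.2 kcal/mol in electronic energy above the minimum at the reactant end of the path at B3LYP-D3(BJ)/def2-SVP in the gas phase. For the step as a whole it gives a reaction energy of 79.8 kcal/mol in electronic energy between the minima at the two ends of the path at B3LYP-D3(BJ)/def2-SVP in the gas phase.

Then the guesses, one at a time. On the energy, the blind forecast of 85.0 kcal/mol for the barrier in electronic energy above the minimum at the reactant end of the path at B3LYP-D3(BJ)/def2-SVP in the gas phase came out 1.2 kcal/mol too low, which counts as a hit. For the hydrogen that stays closer to carbon, the blind forecast of 1.27 Å for C7-H7a at the transition state came out 0.03 Å too short, which counts as a hit. For the other hydrogen, the forecast of 1.62 Å for C7-H7b came out 0.41 Å too short. On where the saddle point lies along the path, the blind forecast that the transition state would be late does not hold: this is a central transition state.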